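Reading off the drawing, `C[Si](C)(C)[C:10]1=[CH:2][C@H:11]2[C:7](=O)[O:8][C@@H:3]1[CH:5]=[CH:4]2>>C[Si](C)(C)[c:10]1[cH:2][cH:11][cH:4][cH:5][cH:3]1.O=[C:7]=[O:8]`: the trimethylsilyl group sits on C10, right next to the bridgehead C3. As drawn, from left to right, this step is a retro-Diels-Alder loss of carbon dioxide from the bicyclic adduct of a 2-pyrone and an alkyne. The reactant is a bicycle with two bridgeheads, C11 and C3, each bearing one hydrogen and joined by three bridges of two atoms. The lactone bridge has the carbonyl carbon C7 on C11 and the ring oxygen O8 on C3, with C7 and O8 bonded to each other. The second bridge runs from C11 through C2 and C10 to C3, with a double bond between C2 and C10. The third runs from C11 through C4 and C5 to C3, with a double bond between C4 and C5. Two bonds break, C11-C7 and C3-O8, and the lactone bridge leaves as carbon dioxide, where O8-C7 rises to a double bond. What is new in the other product, `C[Si](C)(C)[c:10]1[cH:2][cH:11][cH:4][cH:5][cH:3]1`, is a benzene ring of C10, C2, C11, C4, C5 and C3: C11 now bears C2, C4 and its hydrogen, and C3 bears C10, C5 and its hydrogen. Barriers from the reactant at its lowest located minimum, in electronic energy, in the gas phase, on geometries optimised at B3LYP-D3(BJ)/def2-SVP. At M06-2X/def2-TZVP this step's barrier is 19.8 kcal/mol, at ωB97M-V/def2-TZVP 19.4 kcal/mol: a move by -0.4 kcal/mol. Over 357 steps of the class, computed alike, that change has a median of -0.4 kcal/mol; its middle eight tenths run from -0.7 kcal/mol to -0.1 kcal/mol: this step lies inside that span. Add the class's median to a barrier at M06-2X/def2-TZVP: in eight of ten or more of these steps the sum lay within 0.3 kcal/mol of the barrier at ωB97M-V/def2-TZVP; on a next step of the class allow for as much. This step's own barriers, 19.8 kcal/mol at M06-2X/def2-TZVP and 19.4 kcal/mol at ωB97M-V/def2-TZVP, differ by 0.4 kcal/mol; the class's median added gives a sum of 19.4 kcal/mol, 0.0 kcal/mol away: within the allowance. This step belongs to the 357 steps counted.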